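How high is the barrier for turning this amide? Here is the drawing: `COc1ccc(cc1)-c1cccc2[n:5][c:1](nn12)[N:2]([CH3:6])[C:4](=[O:7])[CH:3]1CC1`. The moving part is C4-N2, the bond between the carbonyl carbon and the nitrogen. The motion is a rotation about the bond from carbon to nitrogen in an N-aryl amide. N2 carries a methyl group, C6, and is bonded to C1 of a five-membered ring fused to a six-membered ring, with a methoxyphenyl group on the far side; C4 carries O7 and a cyclopropyl group. The origin of both geometries and energies is OrbMol v2 (a neural network potential).

The forecaster saw N2 sharing its lone pair between the carbonyl and an electron-poor fused ring, which pointed to a weaker partial double bond at C4-N2 than in a dialkyl amide. The cyclopropyl group, donating a little into the carbonyl, and the lack of any surrounding medium to reward the polar form both seemed to pull the barrier further down, well below that of simple amides. At the start, the forecaster noted, the methyl group sat beside O7 and the ring beside the cyclopropyl group, the usual habit of such anilide-type amides. Swinging O7 toward the ring would bring it near a ring nitrogen lone pair, and the forecaster took that repulsion to force some twisting of the ring at a cost in conjugation, leaving the end form somewhat higher. At the saddle point the forecaster pictured the lone pair leaving the carbonyl, with N2 pyramidalizing somewhat or donating into the ring. The axis was then supposed to stretch to almost a single-bond length.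

Numbers mean gas-phase electronic energy, counted from the starting minimum. The calculation yields a 10.4 kcal/mol barrier. A single starting conformer lies behind the barrier. The forecast of 15.0 kcal/mol for the barrier turned out 4.6 kcal/mol too high. Counted from the start, the final form is 6.6 kcal/mol higher. The end form sits behind a return barrier of 3.8 kcal/mol. For the end minus the start the guess stood at 2.5 kcal/mol, 4.1 kcal/mol too low. The potential was fitted to ωB97M-V with def2-TZVPD.

Now the geometry, starting with which group faces O7. The side of O7 is held by C6 at the start and by C1 at the end. The torsion O7-C4-N2-C6 runs from about 0° through 81° in the transition structure to about 180°. At the saddle point the torsion O7-C4-N2-C1 comes to -56°; it is about 165° at the start and about 5° at the end. At the saddle point C6 and C1 straddle the carbonyl plane and lean toward O7.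

Next come the bond lengths. C4-N2 reads 1.45 Å in the transition structure, against 1.40 Å at the start and 1.39 Å at the end. The guess for the axis at the saddle point, 1.44 Å, turned out 0.01 Å too short. At the saddle point the sum of the three bond angles at N2 comes to about 345°; it is 359° at the start and 359° at the end. C4-O7 stands at 1.20 Å in the transition state, against 1.22 Å at the start and 1.21 Å at the end. C4-C3 runs from 1.49 Å through 1.48 Å at the saddle point to 1.50 Å.

The neighbours of the axis come last. A turn about C4-C3 comes with the motion. The group joined through C1-N2 turns as well. The twist about C1-N2 (zero when flat) reads about 5° at the transition state, against about 15° at the start and about 25° at the end. A final note for the margin on scope. Only one of the two ways over the top was followed.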